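In `C[C-:5]([CH:4]=[CH2:1])[N+:2](c1cccc([N+](=O)[O-])c1)=[CH2:6]>>C[C:5]1=[CH:4][CH2:1][CH2:6][N:2]1c1cccc([N+](=O)[O-])c1` one bond has to be made, C6-C1, and none has to be broken. Three drawn bonds change their order in the same step: N2-C6 drops to a single bond, C4-C1 drops to a single bond, and C5-C4 rises to a double bond. What does the drawing say about the atoms? C5 carries the methyl group and the formal negative charge, and N2 carries the nitrophenyl ring and the formal positive charge. C6 and C1 are the two ends of the open chain C6, N2, C5, C4, C1, so a ring of five atoms closes in the product, with N2 and C5 both in it. As drawn, from left to right, this step is a 1,5-electrocyclisation of a C-vinyl azomethine ylide.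

The structures leave the energy open. The saddle point and the minima on both sides were optimised at B3LYP-D3(BJ)/def2-SVP in the gas phase, and every other level here is a single point on those structures. What has to be known, then? How high is the barrier, and by how much does its value differ from level to level? Energies are given in electronic energy at B3LYP-D3(BJ)/def2-SVP in the gas phase and a barrier is counted from the reactant at its lowest located minimum, unless something else is named.

A careful reader asks for the differences one level at a time. Keep the basis set of the geometry's own level: set against B3LYP-D3(BJ)/def2-SVP, B3LYP/def2-SVP//B3LYP-D3(BJ)/def2-SVP moves the barrier, counted from the reactant at its lowest located minimum, by 0.4 kcal/mol: the two values count as about the same; both barriers are in electronic energy in the gas phase. Now take another basis set: set against B3LYP-D3(BJ)/def2-SVP, B3LYP-D3(BJ)/6-31G(d)//B3LYP-D3(BJ)/def2-SVP lowers the barrier, counted from the reactant at its lowest located minimum, by 1.2 kcal/mol; both barriers are in electronic energy in the gas phase. Then a third basis set: set against B3LYP-D3(BJ)/def2-SVP, B3LYP-D3(BJ)/def2-TZVP//B3LYP-D3(BJ)/def2-SVP moves the barrier, counted from the reactant at its lowest located minimum, by 1.0 kcal/mol: the two values count as about the same; both barriers are in electronic energy in the gas phase. Two levels remain, each with another functional and another basis set. The next of them comes to this: set against B3LYP-D3(BJ)/def2-SVP, ωB97X-D/6-311+G(d,p)//B3LYP-D3(BJ)/def2-SVP moves the barrier, counted from the reactant at its lowest located minimum, by 1.0 kcal/mol: the two values count as about the same; both barriers are in electronic energy in the gas phase. That leaves one level: set against B3LYP-D3(BJ)/def2-SVP, ωB97X-D/def2-TZVP//B3LYP-D3(BJ)/def2-SVP moves the barrier, counted from the reactant at its lowest located minimum, by 0.2 kcal/mol: the two values count as about the same; both barriers are in electronic energy in the gas phase.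

A shift is a difference between two levels. What is the height itself at each of them? On the geometries optimised at B3LYP-D3(BJ)/def2-SVP, the saddle point's and those of the minima on both sides, the barrier in electronic energy above the reactant at its lowest located minimum in the gas phase comes to 10.9 kcal/mol at B3LYP-D3(BJ)/def2-SVP, 11.3 kcal/mol at B3LYP/def2-SVP, 9.7 kcal/mol at B3LYP-D3(BJ)/6-31G(d), 11.9 kcal/mol at B3LYP-D3(BJ)/def2-TZVP, 9.9 kcal/mol at ωB97X-D/6-311+G(d,p) and 10.7 kcal/mol at ωB97X-D/def2-TZVP.

The other end of the step remains to be checked: how much energy lies between `C=C[C-](C)[N+](=C)c1cccc([N+](=O)[O-])c1` and `CC1=CCCN1c1cccc([N+](=O)[O-])c1`? The geometry's own level gives a -43.4 kcal/mol reaction energy at B3LYP-D3(BJ)/def2-SVP in the gas phase, in electronic energy, between the reactant and the product, each at its lowest located minimum. Its basis set, kept as before, comes with a -43.6 kcal/mol reaction energy at B3LYP/def2-SVP//B3LYP-D3(BJ)/def2-SVP in the gas phase, in electronic energy, between the reactant and the product, each at its lowest located minimum. Next in the order stands a -45.0 kcal/mol reaction energy at B3LYP-D3(BJ)/6-31G(d)//B3LYP-D3(BJ)/def2-SVP in the gas phase, in electronic energy, between the reactant and the product, each at its lowest located minimum. Then comes a -39.7 kcal/mol reaction energy at B3LYP-D3(BJ)/def2-TZVP//B3LYP-D3(BJ)/def2-SVP in the gas phase, in electronic energy, between the reactant and the product, each at its lowest located minimum. The fifth entry in the order is a -49.2 kcal/mol reaction energy at ωB97X-D/6-311+G(d,p)//B3LYP-D3(BJ)/def2-SVP in the gas phase, in electronic energy, between the reactant and the product, each at its lowest located minimum. The calculation closes the series with a -48.6 kcal/mol reaction energy at ωB97X-D/def2-TZVP//B3LYP-D3(BJ)/def2-SVP in the gas phase, in electronic energy, between the reactant and the product, each at its lowest located minimum.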